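`Cc1ccc(-c2ccc(S(C)(=O)=O)cc2)[n:2]1[C@@H:1]1[CH2:4][CH2:7][C@H:3]([F:6])[CH2:8][CH2:5]1`

The part that moves in these notes is the carbon ring C1-C4-C7-C3-C8-C5, and everything else rides along on it. `Cc1ccc(-c2ccc(S(C)(=O)=O)cc2)[n:2]1[C@@H:1]1[CH2:4][CH2:7][C@H:3]([F:6])[CH2:8][CH2:5]1` Reading the drawing, C1 carries N2 of a pyrrole ring, and C3 sits opposite C1, with C4 and C7 on one side and C5 and C8 on the other. F6 is the only group on C3. The pyrrole has a methyl group on the carbon to one side of N2 and a benzene ring on the carbon to the other side, and that benzene ring holds a methylsulfonyl group at its far end. No bond forms or breaks: this is a cyclohexane ring moving out of its chair. N2 on C1 is equatorial and F6 on C3 is axial in the starting chair. A chair with an axial group need not be the lower of the ring's two chairs. The neural network potential OrbMol v2 yielded energies and structures.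

The forecaster started from the parent ring's cost of leaving a chair: a climb over a half-chair-like crest with eclipsed bonds and angle strain, then a settling into a flexible twist-boat at about half the crest's height. The large pyrrole group on C1, it reasoned, would stay pseudo-equatorial all the way, its methyl and aryl flanks turning away from the ring hydrogens but resisting any path that pushed N2 toward a flagpole position. It therefore placed most of the puckering at the C3 end, where the substituent was compact. F6 started axial with a little strain from neighbouring hydrogens, and the forecaster counted the loss of that strain in the twist-boat as a small gain at both the crest and the end point. It judged the shifting C3-F6 dipole too remote from the pyrrole and the distant sulfone to count for much in the gas phase. Crowding from the large group partly cancelled the gain, and it settled on a barrier a little under the parent ring's, with a twist-boat at roughly half that height.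

Now for what the calculation found, taking the path step by step. Where does the ring go after the chair? From the chair the ring moves to a boat-like form. The ring's puckering amplitude moves from 0.57 Å through 0.59 Å at the transition state to 0.76 Å. How tall is the crest on the way there? Numbers mean gas-phase electronic energy, counted from the first minimum. The path crosses a saddle point 9.3 kcal/mol above the start. The barrier rests on a single starting conformer. On the barrier the forecaster gave 10.0 kcal/mol, which is 0.7 kcal/mol too high. And where does the path finish? The end lies 6.5 kcal/mol above the start. The ring in the boat-like form pays 2.8 kcal/mol for the reverse step. The potential approximates ωB97M-V in def2-TZVPD. The guess for end minus start, 5.0 kcal/mol, ended up 1.5 kcal/mol too low. The step ends before the opposite chair, which was not computed.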